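`COC(OC)[C:9]([N:3](C)[CH2:2][CH:6]=[CH2:4])=[CH2:1]`

What does the group on C9, dimethoxymethyl in `[CH2:4]=[CH:6][CH2:2][N:3](C)[C:9](=[CH2:1])C(OC)OC` and cyanomethyl in `C=CCN(C)C(=C)CC#N`, do to the rearrangement of these two molecules?

Everything else is shared by both reactions. N3 carries a methyl group and a chain of C2, C6 and C4 that ends in a double bond. N3 is also joined to C9, and C9 carries the methylene end C1. In both reactions C1-C4 forms and N3-C2 breaks. C9-N3 rises to a double bond and C1-C9 drops to a single bond, while C2-C6 rises to a double bond and C6-C4 drops to a single bond.

The one change sits on C9, an atom of the reacting set. C9 keeps its three neighbours, and only the orders of its bonds to C1 and N3 change. It stands next to C1, which gains the new bond, and next to N3, which loses the old one. Three questions are open. Does the barrier change with the group? Do the transition states differ at C1-C4 or at N3-C2? Where does each step end?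

The barrier comes first, and for the energies the level is ωB97M-V/def2-TZVP//B3LYP-D3(BJ)/def2-SVP in the gas phase and the energies are given in electronic energy, unless something else is named; a barrier is counted from the reactant at its lowest located minimum. With the exchange of the group on C9, from the dimethoxymethyl member to the cyanomethyl member the barrier in electronic energy above the reactant at its lowest located minimum at ωB97M-V/def2-TZVP//B3LYP-D3(BJ)/def2-SVP in the gas phase goes down by 1.7 kcal/mol, from 39.5 kcal/mol to 37.8 kcal/mol.

Now the two transition states. In the dimethoxymethyl member the reacting atoms form a ring of six atoms, a chair, and the cyanomethyl member has a ring of six atoms, a chair, as well. The group stands next to C1 and N3. The bonds to ask about are C1-C4 and N3-C2. The bond orders are of Wiberg's kind, in the IAO basis, at B3LYP-D3(BJ)/def2-SVP. How far has each of these two bonds come in each member, and how evenly do they change? In the calculation, the two members are about the same in the mean share of their change in bond order that the two forming and breaking bonds have made, the share of its change in bond order that C1-C4 has made, the share of its change in bond order that N3-C2 has made and the synchronicity, all at the transition state. As for the position of the saddle point on the path, the transition state is central in both members.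

Where does each step end? For the two products, the reaction energy in electronic energy between the separate, relaxed molecules of the two sides at ωB97M-V/def2-TZVP//B3LYP-D3(BJ)/def2-SVP in the gas phase for the dimethoxymethyl member, -7.4 kcal/mol, and that for the cyanomethyl member, -8.2 kcal/mol, are about the same.

On the method that gave the geometries, the barrier in electronic energy above the reactant at its lowest located minimum at B3LYP-D3(BJ)/def2-SVP in the gas phase for the cyanomethyl member, 34.1 kcal/mol, is lower than that for the dimethoxymethyl member, 36.3 kcal/mol.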